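`C=C[C:1](C(=O)OC)=[N+:9]=[N-:8].FC(F)[C:3]#[CH:7]`

The diazo carbon C1 of `C=C[C:1](=[N+:9]=[N-:8])C(=O)OC` carries two groups, a vinyl group and a methyl ester group, and it is bonded to N9, which in turn is bonded to the terminal nitrogen N8. The alkyne `[CH:7]#[C:3]C(F)F` has a triple bond between C3 and C7: C3 bears the difluoromethyl group and C7 bears a hydrogen. C1 and N8 are the two ends of the three-atom unit, and C3 and C7 are the two ends of the alkyne, so two pairings are open. In one pairing, on the path named substituted carbon at nitrogen, C1-C7 and N8-C3 form: `C=C[C:1](C(=O)OC)=[N+:9]=[N-:8].FC(F)[C:3]#[CH:7]>>C=C[C@:1]1(C(=O)OC)[N:9]=[N:8][C:3](C(F)F)=[CH:7]1`. In the other pairing, on the path named substituted carbon at carbon, C1-C3 and N8-C7 form: `C=C[C:1](C(=O)OC)=[N+:9]=[N-:8].FC(F)[C:3]#[CH:7]>>C=C[C@:1]1(C(=O)OC)[N:9]=[N:8][CH:7]=[C:3]1C(F)F`. Each product holds a ring of five atoms, and in each C1-N9 drops to a single bond and C3-C7 drops to a double bond. In the product `C=C[C@@:1]1(C(=O)OC)[CH:7]=[C:3](C(F)F)[N:8]=[N:9]1` the difluoromethyl group stands on the ring carbon bonded to N8, and in the product `C=C[C@:1]1(C(=O)OC)[N:9]=[N:8][CH:7]=[C:3]1C(F)F` it stands on the ring carbon bonded to C1.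

The forecaster reasoned that the difluoromethyl group would draw electrons and leave C7 as the electrophilic alkyne carbon. It reasoned that C1 would act as the nucleophilic end of the dipole and N8 as the electrophilic end. The forecaster judged that the electronic match would be C1 to C7 and N8 to C3. The forecaster argued that a bond from C1 to C3 would gather the vinyl, ester and difluoromethyl groups around one new bond, and that this would raise the barrier of that path. The forecaster expected that the substituted carbon at nitrogen path would have the lower barrier.

The level is ωB97M-V/def2-TZVP//B3LYP-D3(BJ)/def2-SVP in the gas phase, the energies are given in electronic energy and a barrier is counted from the separated molecules, unless something else is named. The blind forecast that the substituted carbon at nitrogen path would have the lower barrier does not hold: the barrier in electronic energy above the separated molecules at ωB97M-V/def2-TZVP//B3LYP-D3(BJ)/def2-SVP in the gas phase on the substituted carbon at carbon path, 17.6 kcal/mol, and that on the substituted carbon at nitrogen path, 16.9 kcal/mol, are about the same.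

The saddle points come next. Bond orders are Wiberg bond orders in the IAO basis and charges are IAO charges, at B3LYP-D3(BJ)/def2-SVP. In each transition state the reacting atoms form a ring of five atoms, and the non-reacting carbonyl group on C1 is s-trans, with its oxygen on the side of its bond to C1 away from the double bond C1-N9. The optimised structure for the pairing of C1 with C7 has 2.21 Å for C1-C7 and 2.20 Å for N8-C3 at the transition state of the substituted carbon at nitrogen path. Its alkyne carbons carry -0.19 e on C7 and -0.09 e on C3. The rival saddle point has 2.30 Å for C1-C3 and 2.14 Å for N8-C7 at the transition state of the substituted carbon at carbon path. N8-C7 and C1-C3 are about equally far along at the transition state of the substituted carbon at carbon path. Its alkyne carbons carry -0.10 e on C3 at the transition state of the substituted carbon at carbon path and -0.18 e on C7.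

Now the two barriers. The barrier in electronic energy above the separated molecules at ωB97M-V/def2-TZVP//B3LYP-D3(BJ)/def2-SVP in the gas phase of the substituted carbon at nitrogen path and that of the substituted carbon at carbon path lie 0.7 kcal/mol apart, which counts as about the same, and the substituted carbon at nitrogen path and the substituted carbon at carbon path lie too close to name a winner. At the far end of the two paths, the reaction energy in electronic energy between the separate, relaxed molecules of the two sides at ωB97M-V/def2-TZVP//B3LYP-D3(BJ)/def2-SVP in the gas phase on the substituted carbon at carbon path, -45.8 kcal/mol, and that on the substituted carbon at nitrogen path, -45.6 kcal/mol, are about the same.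

What of the transition states themselves? The transition state is early in both paths, and the two paths are about the same in the charge on C1 and the charge on N8, all at the transition state. A second pair of barriers comes from the geometry calculations themselves, and the barrier in electronic energy above the separated molecules at B3LYP-D3(BJ)/def2-SVP in the gas phase on the substituted carbon at carbon path, 12.4 kcal/mol, and that on the substituted carbon at nitrogen path, 13.4 kcal/mol, are about the same.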